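Take the structures as drawn, and look at what sits on and next to the reacting atoms: `Fc1ccccc1/[CH:1]=[CH:6]/[CH2:9][N:5]=[N+:8]=[N-:7]>>Fc1ccccc1[C@H:1]([N:7]=[N+:8]=[N-:5])[CH:6]=[CH2:9]`. As drawn, from left to right, this step is a [3,3]-sigmatropic shift of an allylic azide (Winstein rearrangement). What do you have on the left? C1 carries one hydrogen and a benzene ring, and that ring has a fluorine on the carbon next to the point of attachment. C1 is joined by a double bond, drawn as the E isomer, to C6, which carries one hydrogen. C6 is joined by a single bond to the methylene carbon C9, and C9 bears the azide group through N5. In that azide, N8 is the central nitrogen with the formal plus charge, and N7 is the end nitrogen with the formal minus charge. And on the right? C9 is a methylene end of a vinyl group, and C1 carries four different groups: hydrogen, the fluorinated ring, that vinyl group and the azide, drawn with a defined configuration. The azide is bonded to C1 through N7, and the formal minus charge stands on N5. Which bonds change? N7-C1 forms and N5-C9 breaks. C6-C1 drops to a single bond, and C9-C6 rises to a double bond. The geometries come from B3LYP-D3(BJ)/def2-SVP and stay the same at both levels; electronic energies in the gas phase are used throughout; by reaction energy is meant the difference between the reactant and the product, each at its lowest located minimum. From B3LYP-D3(BJ)/def2-SVP to ωB97M-V/def2-TZVP this step's reaction energy goes from 4.1 kcal/mol to 2.5 kcal/mol, a shift of -1.6 kcal/mol. Within the class, over 108 counted steps, the median shift is -1.6 kcal/mol and eight of ten fall between -2.5 kcal/mol and -0.5 kcal/mol; among those counted, this step lies inside that span. On a further step of the class, the estimate of the reaction energy at ωB97M-V/def2-TZVP is the value at B3LYP-D3(BJ)/def2-SVP less 1.6 kcal/mol, usually to within 1.1 kcal/mol, as far as that span reaches from the median; the margin is on the shift between the two levels alone, not on how accurate either level is. Worked on this step, 4.1 kcal/mol less 1.6 kcal/mol makes 2.5 kcal/mol: the value at ωB97M-V/def2-TZVP, to the tenth.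

How often such an estimate holds was counted on some computed cases of the class; for further cases it may hold less often.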